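`[H]/[N:9]=[C:2](C)\[C:4](O)=[CH:6]/N`

Which bonds have to be made and broken among N9, C2, C4 and C6 in `[H]/[N:9]=[C:2](C)\[C:4](O)=[CH:6]/N>>C[C@:2]12[NH:9][C@@:4]1(O)[C@H:6]2N`?

A class here gathers steps in which the same bonds change; in this step a carbon-carbon bond forms, a carbon-nitrogen bond forms, a carbon-carbon double bond becomes a single bond and a carbon-nitrogen double bond becomes a single bond; its fellow members are steps that start from one molecule, from a public data set, recomputed here. For the class it counts which bonds change and which of them share an atom, nothing else in the molecule; no member has more than 9 non-hydrogen atoms.

What does the reactant offer at these four atoms? It is a single open chain. N9 bears one hydrogen and is double-bonded to C2. C2 carries a methyl group and a single bond to C4. C4 carries a hydroxyl group and is double-bonded to C6, and C6 carries one hydrogen and an amino group.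

Which atoms meet? The two new links run across the chain: C2-C6 forms, spanning C4, and C4-N9 forms, spanning C2. Nothing breaks outright. C4-C6 drops to a single bond, and C2-N9 drops to a single bond.

What is new in the product, `C[C@:2]12[NH:9][C@@:4]1(O)[C@H:6]2N`? It is a bicycle of two three-membered rings that share the bond between C2 and C4, one ring closed by C6 and the other by N9. C2 and C4 are now the two shared ring atoms, holding the methyl and hydroxyl groups, while N9 is a ring nitrogen with its hydrogen and C6 a ring carbon with its hydrogen and amino group.

Counted from the minimum at the reactant end of the path: electronic energies, gas phase, geometries from B3LYP-D3(BJ)/def2-SVP throughout. The barrier of this step: 85.8 kcal/mol at B3LYP/def2-SVP; 86.2 kcal/mol at B3LYP-D3(BJ)/def2-SVP; the move, +0.4 kcal/mol. For that change the class's median is -0.4 kcal/mol over 91 steps computed alike; eight of ten lie between -1.6 kcal/mol and +0.5 kcal/mol; this step lies inside that span. A small median move, -0.4 kcal/mol: the allowance is what to mind; for a next step computed alike expect the barrier at B3LYP-D3(BJ)/def2-SVP within 1.2 kcal/mol of its barrier at B3LYP/def2-SVP plus the class's median: it held in eight of ten or more of these steps. Left as it stands, this step's 85.8 kcal/mol at B3LYP/def2-SVP lies 0.4 kcal/mol from its barrier at B3LYP-D3(BJ)/def2-SVP; the class's median added gives a sum of 85.4 kcal/mol, 0.8 kcal/mol away: within the allowance; for this one step adding the median widens the miss. The 91 steps counted include this step.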